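For the step `C[N:6](O[CH:5]=[CH2:3])[CH:9]=O>>C[N:6]1O[C@H:5]1[CH2:3][CH:9]=O`, how far apart do two kinds of calculation place the barrier, does this step go with its class, and what is to be allowed for on a next step of that class?

In this step a carbon-carbon bond forms, a carbon-nitrogen bond forms, a carbon-nitrogen bond breaks and a carbon-carbon double bond becomes a single bond; the steps of its class, steps that start from one molecule, taken from two public data sets and computed anew, all share this pattern of bonds between the same elements. The class takes in which changing bonds share an atom and leaves out all else in a structure; in size the members go up to 10 non-hydrogen atoms.

The bonds to be made are C9-C3 and N6-C5, the bond to be broken is N6-C9, and C5-C3 drops to a single bond. The reactant is a formamide with a substituted nitrogen: N6 bears a methyl group, the formyl carbon C9 and an oxygen, and that oxygen carries a vinyl group. In the vinyl group, C5 is the carbon on the oxygen and bears one hydrogen, while C3 is the methylene end. C9 bears one hydrogen and a double bond to its own oxygen. New in the product is a ring of three atoms, made up of N6, C5 and the oxygen between them. C5 is a stereocentre in this ring, with one hydrogen and C3 as its other two substituents, and N6 bears the methyl group beside its two ring bonds. C3, now a methylene group, links the ring to C9, which has become an aldehyde carbon.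

On geometries from B3LYP-D3(BJ)/def2-SVP throughout: electronic energies in the gas phase, with barriers from the minimum at the reactant end of the path. From B3LYP/def2-SVP to B3LYP-D3(BJ)/def2-SVP this step's barrier goes from 74.7 kcal/mol to 73.3 kcal/mol: by -1.4 kcal/mol. In its class, 182 steps computed alike, the same change comes to -0.7 kcal/mol in the median and to between -1.8 kcal/mol and +0.2 kcal/mol in eight of ten: this step lies inside that span. The class moves by -0.7 kcal/mol in the median, by less than its allowance; on a single step the median may help or not; the barrier at B3LYP-D3(BJ)/def2-SVP of a next step computed alike is estimated by its barrier at B3LYP/def2-SVP with the class's median added, give or take 1.1 kcal/mol: of the steps counted, eight of ten or more bear that out. If nothing is added, this step's barrier at B3LYP/def2-SVP is 1.4 kcal/mol off the one at B3LYP-D3(BJ)/def2-SVP; adding the median gives 74.0 kcal/mol and leaves 0.7 kcal/mol: within the allowance. This step is one of the 182 steps counted.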